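`[CH2:6]=[N+:1]=[N-:2].Fc1c(F)c(F)c([C:8]#[CH:7])c(F)c1F`

Five atoms, C6, N1, N2, C7 and C8, make up the ring in which the bonds change, and the reaction draws them like this: `[CH2:6]=[N+:1]=[N-:2].Fc1c(F)c(F)c([C:8]#[CH:7])c(F)c1F>>Fc1c(F)c(F)c([C:8]2=[CH:7][N:2]=[N:1][CH2:6]2)c(F)c1F`.

The step drawn here, read from left to right, is a 1,3-dipolar cycloaddition of a diazo compound to an alkyne.

What stands on the left? One molecule is diazomethane, a chain of three heavy atoms: the methylene carbon C6 with its two hydrogens, the central nitrogen N1 with a formal positive charge, and the terminal nitrogen N2 with a formal negative charge. The other is pentafluorophenylacetylene, a terminal alkyne with a hydrogen on C7 and a benzene ring bearing five fluorine atoms on C8.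

What stands on the right? A single neutral molecule, with no formal charge on either nitrogen. Its new ring has five atoms, two of them adjacent nitrogens, and the pentafluorophenyl group hangs from that ring as a substituent.

Which bonds are new? Two bonds form: C6-C8 and N2-C7.

Which drawn bonds change their order? C6-N1, a double bond on the left, drops to a single bond. C8-C7, a triple bond on the left, is drawn as a double bond on the right.

Which way round are the two molecules joined? The methylene carbon meets the alkyne carbon that bears the aryl group, and the terminal nitrogen meets the alkyne carbon that bears hydrogen. In the product the aryl group therefore stands on the ring carbon adjacent to the methylene carbon, and the ring carbon with hydrogen is bonded to nitrogen.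

Throughout this class two molecules become one; both reaction energies are differences between the separate, relaxed molecules of the two sides, product side less reactant side; geometries, harmonic frequencies and energies are all computed at B3LYP-D3(BJ)/def2-SVP in the gas phase.

The correction of this step is +5.5 kcal/mol: its reaction energy is -56.8 kcal/mol in electronic energy and -51.3 kcal/mol with zero-point energy.

The correction is a change in zero-point energy, the energy that every vibration keeps even at absolute zero: two molecules end as one, so free motion has turned into further vibrations, and the product side holds more zero-point energy.

For the 22,029 computed steps of whatever class in which two molecules become one, the largest with 28 non-hydrogen atoms, the middle one of the corrections is +4.5 kcal/mol; four in five stay between +3.4 kcal/mol and +5.6 kcal/mol; so a step of no known class is estimated by its electronic reaction energy plus 4.5 kcal/mol, with 1.1 kcal/mol as the margin. That margin comes from the classes counted, most of them cycloadditions, and holds less often outside them.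

+4.5 kcal/mol is the median correction of 479 counted steps of this one class; four in five of them lie from +3.7 kcal/mol to +5.4 kcal/mol; the step told here stands over that range.

On a further step of the class the estimate of the reaction energy with zero-point energy is its electronic reaction energy plus 4.5 kcal/mol, give or take 0.9 kcal/mol, as far as that range reaches from the median; a margin here is on the correction alone, not on the reaction energy's own accuracy.

Here the rule by the count of molecules yields -52.3 kcal/mol and the calculation -51.3 kcal/mol: a gap of 1.0 kcal/mol, inside that rule's margin of 1.1 kcal/mol.

By the class's rule the estimate is -56.8 kcal/mol plus 4.5 kcal/mol, or -52.3 kcal/mol: a gap of 1.0 kcal/mol to the computed -51.3 kcal/mol, outside that rule's margin of 0.9 kcal/mol; of the two rules neither lands nearer.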